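In `COC(=O)[N:9]=[N+:3]=[N-:5].C1CC([CH:8]=[CH2:4])C1>>COC(=O)[N:9]1[N:3]=[N:5][CH2:4][C@H:8]1C1CCC1`, the ester group sits on N9, one end of the azide chain, and N3 stands in the middle with N5 at the far end. On the other molecule, the cyclobutyl ring sits on C8, while C4 is a bare methylene end. The ester group and the cyclobutyl ring keep all their own bonds as drawn.

As drawn, from left to right, this step is a 1,3-dipolar cycloaddition of an azide to an alkene.

Partner A is `COC(=O)[N:9]=[N+:3]=[N-:5]`, which bears N3, N5 and N9, and partner B is `[CH2:4]=[CH:8]C1CCC1`, which bears C4 and C8.

Which bonds have to change? N9-C8 forms and N5-C4 forms, and these two new bonds close a ring of five atoms. C8-C4 drops to a single bond, and N9-N3 drops to a single bond as well.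

What might one expect from these structures alone? The forecaster reasoned that the ester group would make N9 a poorer nucleophile. It reasoned that C8 would be the harder carbon to reach because of the cyclobutyl ring on it. The forecaster mistook N5 for the more nucleophilic end, which in an azide is the substituted nitrogen, and on that premise expected N5 to attack the open terminal carbon C4. The forecaster thought that the filled orbital of the alkene would be largest at C4. The forecaster argued that these effects would pull the same way. The forecaster concluded that N5-C4 would be shorter and further along at the transition state, and that N9-C8 would stay the longer bond. The forecaster reasoned that the azide would have to bend on the way to the transition state, and it thought that the ester group would help by narrowing the frontier orbital gap.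

What does the saddle point look like? The optimised structure has a single imaginary frequency of 304i cm-1, and its geometry carries N9-C8 at 2.22 Å and N5-C4 at 2.10 Å at the transition state. The forecast of 2.35 Å for N9-C8 proved 0.13 Å too long, which counts as a hit. The forecast of 2.15 Å for N5-C4 proved 0.05 Å too long, which counts as a hit. The new ring finishes with N9-C8 at 1.47 Å at the product end of the path and N5-C4 at 1.48 Å.

The bond orders are of Wiberg's kind, in the IAO basis and the charges are IAO charges, at B3LYP-D3(BJ)/def2-SVP. How far has each forming bond come? The saddle point holds N9-C8 with a bond order of 0.27 at the transition state and N5-C4 with a bond order of 0.39. N9-C8 has made 29% of its change in bond order, and N5-C4 has made 39% of its change in bond order. The blind forecast that N5-C4 would be further along than N9-C8 at the transition state has the numbers leaning in its favour: they put N5-C4 ahead, though not by enough on every measure for a firm call. The bonds already present stand there with C8-C4 with a bond order of 1.53 at the transition state, N9-N3 with a bond order of 1.34 and N3-N5 with a bond order of 2.13.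

Where on the way from reactants to product does this structure lie? On average the two forming bonds stand at 34% of their change in bond order, and the transition state is early. Does an intermediate interrupt the path? The path runs in one stage.

How high is the barrier? The setting, unless another is named: electronic energy, ωB97M-V/def2-TZVP//B3LYP-D3(BJ)/def2-SVP, the gas phase, with a barrier measured from the complex of the two partners. The calculation gives a barrier that comes to 21.8 kcal/mol in electronic energy above the complex of the two partners at ωB97M-V/def2-TZVP//B3LYP-D3(BJ)/def2-SVP in the gas phase. The blind forecast of 21.0 kcal/mol for the barrier in electronic energy above the complex of the two partners at ωB97M-V/def2-TZVP//B3LYP-D3(BJ)/def2-SVP in the gas phase proved 0.8 kcal/mol too low, which counts as a hit.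

What does it cost to bend each partner into shape, and what comes back once they touch? The 24.2 kcal/mol of electronic energy to distort partner A, the 6.3 kcal/mol of electronic energy to distort partner B and the electronic interaction energy of -18.9 kcal/mol between them add up to the barrier of 11.6 kcal/mol in electronic energy above the separated molecules at B3LYP-D3(BJ)/def2-SVP in the gas phase.

Where does the step end? The closed ring stands at a reaction energy that comes to -30.1 kcal/mol in electronic energy between the minima at the two ends of the path at ωB97M-V/def2-TZVP//B3LYP-D3(BJ)/def2-SVP in the gas phase.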